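What has to change in the step `C[C:6]([O:9][CH2:1][C:5](c1ccccc1)=[CH2:8])=[S:2]>>C[C:6](=[O:9])[S:2][CH2:8][C:5](c1ccccc1)=[CH2:1]`, and what margin belongs on a further step of its class?

The new bond on the product side is S2-C8, between the sulfur and the methylene carbon C8, and the bond that is gone is O9-C1, between the oxygen and the methylene carbon C1. As drawn, from left to right, this step is a [3,3] rearrangement of an O-allylic thiono compound to the S-allylic thiolo compound, drawn as one step.

In the reactant `[CH2:8]=[C:5]([CH2:1][O:9][C:6](C)=[S:2])c1ccccc1`, the thiono compound, C6 bears a methyl group, is double-bonded to S2 and singly bonded to O9. From O9 the chain runs through C1 to C5, where a phenyl group sits, and on to the methylene end C8, which is double-bonded to C5. In the product `[CH2:1]=[C:5]([CH2:8][S:2][C:6](C)=[O:9])c1ccccc1`, the thiolo compound, the chain runs from S2 through C8 to C5, the carbon with the phenyl group, and on to the methylene end C1. S2 links this chain to C6, the carbon with the methyl group. In the drawing, C6-O9 rises to a double bond, S2-C6 drops to a single bond, C1-C5 rises to a double bond, and C5-C8 drops to a single bond.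

Both levels are run on one set of geometries, from B3LYP-D3(BJ)/def2-SVP; all energies are electronic energies in the gas phase; each reaction energy is taken between the reactant and the product, each at its lowest located minimum. This step's reaction energy is -12.5 kcal/mol at B3LYP-D3(BJ)/def2-SVP and -14.5 kcal/mol at B3LYP-D3(BJ)/def2-TZVP; that is a shift of -2.0 kcal/mol. In this class, with 367 steps counted, the shift has a median of -2.3 kcal/mol, eight of ten from -2.7 kcal/mol to -1.8 kcal/mol; this step, one of those counted, lies inside that span. With a further step of this class in hand, the estimate of the reaction energy at B3LYP-D3(BJ)/def2-TZVP is the value at B3LYP-D3(BJ)/def2-SVP less 2.3 kcal/mol, allowing 0.5 kcal/mol, that span's farthest reach from its median; that margin is on the change of level alone. On this step: -12.5 kcal/mol less 2.3 kcal/mol gives -14.8 kcal/mol; the calculation at B3LYP-D3(BJ)/def2-TZVP has -14.5 kcal/mol; the two values lie 0.3 kcal/mol apart, inside the margin; taken over unchanged, the value at B3LYP-D3(BJ)/def2-SVP would lie 2.0 kcal/mol from the one at B3LYP-D3(BJ)/def2-TZVP.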